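The forecaster's first thought went to the drawn step, `C[N+:5](=[CH2:6])[CH2-:2].C[C:8](C)=[CH2:1]>>C[N:5]1[CH2:6][CH2:1][C:8](C)(C)[CH2:2]1`. As drawn, from left to right, this step is a 1,3-dipolar cycloaddition of an azomethine ylide to an alkene. Partner A is `[CH2:6]=[N+:5]([CH2-:2])C`, which bears C2, N5 and C6, and partner B is `[CH2:1]=[C:8](C)C`, which bears C1 and C8. N5 carries a methyl group, and C2 and C6 carry only hydrogens. C8 carries two methyl groups, and C1 is a methylene end. Two bonds form, C6-C1 and C2-C8, and the product holds a ring of five atoms.

What can be reasoned from this drawing alone? The forecaster reasoned that the gap between the filled frontier orbital of partner A and the empty orbital of partner B should be small. It expected a low barrier that should still stand clear of zero once the cost of holding the partners in a fixed orientation was counted. What of the two new bonds? The forecaster argued that the two methyl groups on C8 should make that carbon a poor site for attack by C2. It expected C6-C1 to be the shorter bond at the transition state, while C2-C8 should stay long. Both should remain beyond normal single-bond lengths. And where on the path should the transition state lie? The forecaster reasoned that the step should be strongly exothermic, so the transition state should lie early.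

Is there one saddle point between these ends? The optimised structure has a single imaginary frequency of 304i cm-1, and the path has a single stage. How long are the forming bonds there? Take the bond to C1: the saddle point shows C6-C1 measuring 2.49 Å at the transition state. The forecast of 2.15 Å for C6-C1 proved 0.34 Å too short. The partner bond needs the same check, and the structure has C2-C8 measuring 2.48 Å. The forecast of 2.45 Å for C2-C8 proved 0.03 Å too short, which counts as a hit. C6-C1 at the transition state, 2.49 Å, and C2-C8, 2.48 Å, are about the same. What must these lengths be set against? The finished ring has C6-C1 measuring 1.54 Å at the product end of the path and C2-C8 measuring 1.57 Å.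

Lengths alone leave open how much bonding exists. The charges are IAO charges and the bond orders are of Wiberg's kind, in the IAO basis, at B3LYP-D3(BJ)/def2-SVP. The saddle point shows C6-C1 with a bond order of 0.26 at the transition state and C2-C8 with a bond order of 0.24. The two forming bonds have made 24% of their change in bond order on average. The blind forecast that the transition state would be early holds: the transition state is early. Do the two new bonds keep pace? C6-C1 and C2-C8 are about equally far along at the transition state, and along the path C6-C1 and C2-C8 change together. What of the bonds the partners bring along? The saddle point keeps C6-N5 with a bond order of 1.34 at the transition state, N5-C2 with a bond order of 1.33 and C1-C8 with a bond order of 1.64. Has charge crossed between the partners? Partner A has given up 0.12 e of charge at the transition state, and partner B has taken up 0.12 e of charge at the transition state.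

The remaining questions concern cost. The setting, unless another is named: free energy (low modes after Grimme, 1 atm), M06-2X/def2-TZVP//B3LYP-D3(BJ)/def2-SVP, the gas phase, with a barrier measured from the complex of the two partners. What does reshaping the partners demand? The electronic distortion energy of partner A at B3LYP-D3(BJ)/def2-SVP in the gas phase, 5.8 kcal/mol, and that of partner B, 6.1 kcal/mol, are about the same. What comes back from their contact? The distorted pair gives an electronic interaction energy of -12.4 kcal/mol between the two distorted partners at the transition state at B3LYP-D3(BJ)/def2-SVP in the gas phase. The two ends of the path need comparing as well, and the calculation gives a -52.5 kcal/mol reaction energy at M06-2X/def2-TZVP//B3LYP-D3(BJ)/def2-SVP in the gas phase, in free energy (low modes after Grimme, 1 atm), between the minima at the two ends of the path. How high, then, is the barrier? On the geometries optimised at B3LYP-D3(BJ)/def2-SVP, the saddle point's and those of the minima on both sides, the barrier in free energy (low modes after Grimme, 1 atm) above the complex of the two partners in the gas phase comes to 7.0 kcal/mol at B3LYP-D3(BJ)/def2-SVP, 8.8 kcal/mol at B3LYP-D3(BJ)/def2-TZVP, 7.2 kcal/mol at PBE0-D3(BJ)/def2-TZVP, 8.4 kcal/mol at ωB97X-D/def2-SVP and 9.4 kcal/mol at M06-2X/def2-TZVP. The blind forecast of 16.0 kcal/mol for the barrier in free energy (low modes after Grimme, 1 atm) above the complex of the two partners at M06-2X/def2-TZVP//B3LYP-D3(BJ)/def2-SVP in the gas phase proved 6.6 kcal/mol too high.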